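How high is the barrier of the step `O=C(OC)c1sc2c(c1NC(=O)c1ccc(-[c:4]3[n:11][n:9][c:7](C)[n:3][n:6]3)cc1)cc(C(NCC)=O)c(n2)C.O([CH:5]=[CH2:10])C>>C(C)NC(=O)c1c(C)nc2sc(C(=O)OC)c(c2c1)NC(c1ccc([C@:4]23[N:6]=[N:3][C@:7]([C@@H:5](OC)[CH2:10]2)([N:9]=[N:11]3)C)cc1)=O`, and how long are C4-C10 and C7-C5 at its transition state?

The forecaster thought that the tetrazine ring would be electron-poor and would react through its two ring carbons C4 and C7 with the electron-rich methyl vinyl ether. The forecaster was shown the structures, the changing bonds, the method and the questions, but no number. The forecaster reasoned that the methoxy group would push electron density onto the terminal carbon C10. It reasoned that C10 should therefore attack C4. The forecaster thought that the aryl amide substituent on C4 would help that attack slightly. Positive charge should build on C5, where the oxygen could stabilise it. The forecaster judged that the methoxy group on C5 and the methyl group on C7 would hold back the C7-C5 bond. The forecaster expected the polarisation to pull C4-C10 in and to leave C7-C5 long. For the barrier, the forecaster judged the ring only moderately activated because the methyl group would donate slightly and the aryl group would withdraw slightly. The forecaster expected the methyl vinyl ether to be a good donor. The forecaster reasoned that the entropy cost would stay outside an electronic energy. The forecaster thought that dispersion attraction would lower the barrier further.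

As drawn, the step is a cycloaddition of an alkene to a tetrazine, as far as the bicycle that still holds nitrogen.

The substrate holds a six-membered ring of four nitrogen atoms and two carbon atoms. In that ring C4 carries the aryl group and C7 carries the methyl group. In the methyl vinyl ether C5 carries the methoxy group and C10 is the methylene end. Two bonds form: C4-C10 and C7-C5. C10-C5 drops to a single bond. In the product N11-N9 and N3-N6 are double bonds, and each nitrogen pair bridges C4 and C7. A third bridge, C10-C5, joins the same two carbons.

OrbMol v2 (a neural network potential) produced both geometries and energies. The potential stands in for ωB97M-V with def2-TZVPD. Geometries and energies both include a correction from a small network taught on like steps at the potential's target DFT level. Numbers mean gas-phase electronic energy, measured from the separated molecules.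

The calculation returns a barrier of 15.7 kcal/mol. The blind forecast of 11.0 kcal/mol for the barrier lies 4.7 kcal/mol under the calculated value. For the two sides of the step there is a reaction energy of -16.9 kcal/mol between the separate, relaxed molecules of the two sides. The path began from a single initial conformer.

Now the structure of the saddle point. GFN2-xTB supplied both the charges and the Wiberg bond orders. The two carbon-carbon contacts show a C4-C10 bond order of 0.41 in the transition structure and a C7-C5 bond order of 0.26. The alkene bond stands at a C10-C5 bond order of 1.43. Around C4 the ring has a C4-N11 bond order of 1.19 and a C4-N6 bond order of 1.17. Around C7 it has an N9-C7 bond order of 1.24 and a C7-N3 bond order of 1.24. The nitrogen pairs show an N11-N9 bond order of 1.54 and an N3-N6 bond order of 1.56.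

The computed structure shows C4-C10 measuring 2.00 Å in the transition state. The guess of 2.10 Å for C4-C10 is 0.10 Å longer than the calculated value. The other new bond appears with C7-C5 of length 2.20 Å at the transition state. The guess of 2.42 Å for C7-C5 is 0.22 Å longer than the calculated value.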